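Bonds to sort out in `CCC[C:5]1=[C:9](Cl)[CH2:1][S:8](=O)(=O)[CH2:6]1>>CCC[C:5]([C:9](Cl)=[CH2:1])=[CH2:6].O=[S:8]=O`: C1-S8 and C6-S8 break, and no new bond forms between atoms that were apart in the reactant. The other three changes are all among carbons already bonded to each other. C1-C9 rises to a double bond. C5-C6 rises to a double bond. C9-C5 drops to a single bond.

Note to self: walk the reactant `CCC[C:5]1=[C:9](Cl)[CH2:1][S:8](=O)(=O)[CH2:6]1` atom by atom. The ring as drawn runs C5, C9, C1, S8, C6, then back to C5. That makes a five-membered ring with four carbons and one sulfur. Its only carbon-carbon double bond joins C5 and C9. C5 carries the propyl group and C9 carries the chlorine. C1 and C6 are the two ring methylenes, and each of them is bonded to S8. S8 also holds two oxygens, both drawn with double bonds.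

Now cut S8 out of the ring. What remains is an open chain of four carbons, C1, C9, C5, C6, with a methylene end at C1 and another at C6. Redraw the double bonds as above and the chain reads as the diene `[CH2:1]=[C:9](Cl)[C:5](=[CH2:6])CCC`: double bond, single bond, double bond, with the chlorine still on C9 and the propyl group still on C5. S8 goes off with both its oxygens as sulfur dioxide, `O=S=O`. The two sulfur-oxygen bonds are drawn the same on both sides of the arrow, and so are the carbon-chlorine bond and the propyl chain. One ring opens and one molecule becomes two. All of this is a single step, with one saddle point between `CCCC1=C(Cl)CS(=O)(=O)C1` and the two products. Next question: how high is that saddle point?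

Energies are electronic, at B3LYP-D3(BJ)/def2-SVP; the barrier is counted from the minimum at the reactant end of the path; each number in a solvent rests on single points at the gas-phase geometries and is set against the gas phase; 0.5 kcal/mol or less counts as about the same.

The calculation gives the step a barrier of 20.9 kcal/mol in the gas phase.

In acetonitrile the conductor-like model raises the barrier by 1.1 kcal/mol and SMD raises it by 1.2 kcal/mol.

In toluene the conductor-like model raises the barrier by 0.7 kcal/mol and SMD raises it by 0.8 kcal/mol.

Between the two solvents in the conductor-like model the barrier differs by 0.4 kcal/mol, which counts as about the same.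

The charges are IAO charges.

The labelled atoms are the chain carbons C1, C9, C5 and C6 plus S8, and at them C1-S8 and C6-S8 break, C1-C9 and C5-C6 rise to double bonds, and C9-C5 drops to a single bond.

At the transition state the labelled atoms bear 0.63 e less charge, signs aside, than at the reactant end of the path.

Take 100 steps computed alike whose labelled atoms bear over 0.10 e less charge, signs aside, at the transition state: acetonitrile in the conductor-like model lowers the barrier in 31 of them, leaves it about the same in 36 and raises it in 33; this step is among the 33 with the higher barrier; in SMD acetonitrile raises this step's barrier. On the same geometries the more reliable ωB97M-V/def2-TZVP gives this step a gas-phase barrier of 35.1 kcal/mol.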